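Start with the groups around the reacting atoms in `COc1ccc([C:5]([O:2][CH2:8][CH:1]=[CH2:9])=[S:3])cc1>>COc1ccc([C:5](=[O:2])[S:3][CH2:9][CH:1]=[CH2:8])cc1`. C5 carries a para-methoxyphenyl ring, a double bond to S3 and a single bond to O2. O2 holds the allyl group by its methylene end C8, C1 is the middle carbon of that group, and C9 is its terminal alkene carbon. On the right of the arrow, S3 holds C9, and the double bond of the allyl group now runs between C1 and C8. You can read the two key changes straight off the drawing: S3-C9 forms and O2-C8 breaks. C5-O2 rises to a double bond, and S3-C5 drops to a single bond.

As drawn, from left to right, this step is a concerted [3,3] rearrangement of an O-allylic thiono compound to the S-allylic thiolo compound.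

At the transition state the reacting atoms form a ring of six atoms, in a boat.

What would a forecaster expect from the structures alone? The forecaster reasoned that large sulfur would form long bonds and that O2-C8 would have to stretch considerably. It expected O2-C8 to change before S3-C9. The forecaster reasoned that trading a carbon-sulfur double bond for a stronger carbon-oxygen double bond would release energy. It expected an early transition state from that. It also expected a single stage with no intermediate. The forecaster expected the boat to add to the barrier and the methoxy-bearing ring to take some off.

Now you can turn to the calculation. Two conventions come in here: barriers are counted from the minimum at the reactant end of the path; unless something else is named they are given in electronic energy, in the gas phase, at B3LYP-D3(BJ)/def2-SVP; by bond order is meant the Wiberg bond order in the IAO basis, by charge the IAO charge.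

Where does the transition state lie? The transition state lies at 37% of the stretch of the path in which the bonds change. Watch S3-C9 and O2-C8 here in the calculation: at 37% of the stretch of the path in which the bonds change the electronic energy at B3LYP-D3(BJ)/def2-SVP in the gas phase is 27.8 kcal/mol above the minimum at the reactant end of the path, with S3-C9 at 2.54 Å (bond order 0.34), O2-C8 at 1.89 Å (0.44).

How do those two bonds compare at this saddle point? O2-C8 is further along than S3-C9 at the transition state. Concerning the sequence along the path, the blind forecast that O2-C8 would change before S3-C9 along the path has the numbers leaning for it: they put O2-C8 ahead, though not by enough on every measure for a firm call.

The blind forecast that the transition state would be early does not hold: judged by how far the bond changes have come at the transition state, 43% on average (under 40% early, over 60% late), the transition state is central; the per cent of the stretch says where it lies on the way, which is another measure.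

How high is the climb? It comes out as a 32.6 kcal/mol barrier in electronic energy above the minimum at the reactant end of the path at ωB97M-V/def2-TZVP//B3LYP-D3(BJ)/def2-SVP in the gas phase. Beside it stands a 27.8 kcal/mol barrier in electronic energy above the minimum at the reactant end of the path at B3LYP-D3(BJ)/def2-SVP in the gas phase. The blind forecast of 29.0 kcal/mol for the barrier in electronic energy above the minimum at the reactant end of the path at B3LYP-D3(BJ)/def2-SVP in the gas phase came out 1.2 kcal/mol too high, which counts as a hit.

How many stages does the path have? The blind forecast that the path would run in one stage holds: the path runs in one stage.

Now move on along the computed path and watch S3-C9 and O2-C8 once again: at 74% of the stretch of the path in which the bonds change the electronic energy at B3LYP-D3(BJ)/def2-SVP in the gas phase is 17.0 kcal/mol above the minimum at the reactant end of the path, with S3-C9 at 2.21 Å (bond order 0.75), O2-C8 at 2.26 Å (0.09).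

The point at 74% of that stretch is not the path's end: its energy stands 28.2 kcal/mol above the minimum at the product end of the path. Overall, the calculation gives a -11.2 kcal/mol reaction energy in electronic energy between the minima at the two ends of the path at B3LYP-D3(BJ)/def2-SVP in the gas phase.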